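In `[H]/N=[C:2](/N)[NH:7][N:4]=[C:3]=O` the carbon C2 bears an imino group, an amino group and the nitrogen N7. N7 carries one hydrogen and is bonded on its other side to N4, the nitrogen end of an isocyanate unit whose carbon is C3. In `[H]/N=[C:2](/N)[N:4]1[C:3](=O)[NH:7]1` the same amidine carbon C2 is attached to N4, and N4, C3 and N7 make up a three-membered ring in which C3 keeps its carbonyl oxygen and N7 keeps its hydrogen. Reading one drawing against the other gives the changes. N7-C3 forms and closes the small ring. C2-N4 forms, while N7-C2 breaks, so the amidine group passes from one nitrogen to its neighbour. N4-C3, drawn double in the isocyanate, drops to a single bond. At the saddle point the reacting atoms form a ring of four atoms.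

The saddle point and the minima on both sides were optimised at B3LYP-D3(BJ)/def2-SVP; every other level enters as a single point on those structures. How high is the barrier of a step that shifts a group between adjacent nitrogens and closes a small ring in the same step? What does the ring closure cost between the two minima? By how much does each answer differ from one level to the next?

A convention comes before the energies: unless something else is named, an energy here is an electronic energy at B3LYP-D3(BJ)/def2-SVP in the gas phase, and a barrier is counted from the minimum at the reactant end of the path. At the geometry's own level the step has a barrier in electronic energy above the minimum at the reactant end of the path at B3LYP-D3(BJ)/def2-SVP in the gas phase that comes to 77.7 kcal/mol. The product minimum lies at a 23.7 kcal/mol reaction energy in electronic energy between the minima at the two ends of the path at B3LYP-D3(BJ)/def2-SVP in the gas phase.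

The nearest level by name leaves out the dispersion term and keeps the basis set; there the calculation finds a barrier in electronic energy above the minimum at the reactant end of the path at B3LYP/def2-SVP//B3LYP-D3(BJ)/def2-SVP in the gas phase that comes to 77.9 kcal/mol. For this pair, going from B3LYP-D3(BJ)/def2-SVP to B3LYP/def2-SVP//B3LYP-D3(BJ)/def2-SVP, in electronic energy in the gas phase, moves the barrier, counted from the minimum at the reactant end of the path, by 0.2 kcal/mol, which counts as about the same. The two minima are separated by a 23.5 kcal/mol reaction energy in electronic energy between the minima at the two ends of the path at B3LYP/def2-SVP//B3LYP-D3(BJ)/def2-SVP in the gas phase.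

The next level changes both functional and basis set, and the single points yield a barrier in electronic energy above the minimum at the reactant end of the path at M06-2X/def2-TZVP//B3LYP-D3(BJ)/def2-SVP in the gas phase that comes to 74.6 kcal/mol. Against the geometry's own level, going from B3LYP-D3(BJ)/def2-SVP to M06-2X/def2-TZVP//B3LYP-D3(BJ)/def2-SVP, in electronic energy in the gas phase, lowers the barrier, counted from the minimum at the reactant end of the path, by 3.2 kcal/mol. The accompanying result for the two ends is a 19.2 kcal/mol reaction energy in electronic energy between the minima at the two ends of the path at M06-2X/def2-TZVP//B3LYP-D3(BJ)/def2-SVP in the gas phase.

The remaining level shares that basis set, and its single points come with an 18.6 kcal/mol reaction energy in electronic energy between the minima at the two ends of the path at ωB97M-V/def2-TZVP//B3LYP-D3(BJ)/def2-SVP in the gas phase. The saddle point has a barrier in electronic energy above the minimum at the reactant end of the path at ωB97M-V/def2-TZVP//B3LYP-D3(BJ)/def2-SVP in the gas phase that comes to 73.7 kcal/mol. In this case, going from B3LYP-D3(BJ)/def2-SVP to ωB97M-V/def2-TZVP//B3LYP-D3(BJ)/def2-SVP, in electronic energy in the gas phase, lowers the barrier, counted from the minimum at the reactant end of the path, by 4.0 kcal/mol.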